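What happens between this diazo compound and this nitrile, which bonds change, and how far is the barrier of the step corrected?

Start with the groups at the reacting atoms, as drawn in `CC(=O)[CH:4]=[N+:3]=[N-:5].CN(C)[C:7]#[N:8]>>CC(=O)[C@@H:4]1[N:3]=[N:5][N:8]=[C:7]1N(C)C`. As drawn, from left to right, this step is a 1,3-dipolar cycloaddition of a diazo compound to a nitrile.

The diazo compound offers a chain of three reacting atoms: C4, N3 and N5. C4 carries one hydrogen and an acetyl group, so a carbonyl carbon stands right next to it. N3, in the middle of the chain, carries the formal positive charge, and N5, at its end, carries the formal negative charge. Neither nitrogen bears a further substituent. The nitrile offers two reacting atoms, C7 and N8, joined by a triple bond. C7 carries a dimethylamino group, and N8 is the bare end of the molecule.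

Now the changes. Two bonds form in this step: C4-C7 joins the carbon of the diazo compound to the carbon of the nitrile, and N5-N8 joins the two terminal nitrogens. C4-N3, a double bond as drawn in the diazo compound, drops to a single bond. C7-N8, the triple bond of the nitrile, becomes a double bond. N3-N5 is drawn as a double bond on both sides of the arrow.

The product, `CC(=O)[C@@H:4]1[N:3]=[N:5][N:8]=[C:7]1N(C)C`, carries a new ring that runs through C4, N3, N5, N8 and C7, and it has lost both formal charges. C4 now bears its hydrogen, its acetyl group, N3 and C7, and it is drawn as a stereocentre. C7 keeps the dimethylamino group.

In this class two molecules meet at the saddle point; level, geometries and harmonic frequencies: B3LYP-D3(BJ)/def2-SVP, gas phase; both barriers count from the separated molecules. The energy that vibrations keep at absolute zero, the zero-point energy, differs between starting point and saddle point: that difference is added. This reaction's barrier: 19.9 kcal/mol in electronic energy, 21.3 kcal/mol with zero-point energy; the correction is +1.4 kcal/mol. Over 47 counted reactions of the class: a median of +1.4 kcal/mol, +0.9 kcal/mol to +1.8 kcal/mol for four in five. What to try on a further reaction of the class: add 1.4 kcal/mol, allow a margin of 0.5 kcal/mol; at least four cases in five stayed inside that. Here: 19.9 kcal/mol plus 1.4 kcal/mol makes 21.3 kcal/mol, against 21.3 kcal/mol computed: 0.0 kcal/mol apart, inside the margin.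

How often such an estimate holds was counted on some computed cases of the class; for further cases it may hold less often.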